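Note to self, read the groups off first. In `C=C[C:2]#[N+:8][O-:6]` a vinyl group is attached directly to C2. C2 is triply bonded to N8, which carries a formal plus charge, and N8 is joined to O6, which carries a formal minus charge. In `COC[C:9]#[N:5]` C9 is triply bonded to N5, and C9 also bears a methylene carbon with a methoxy group attached to it. N5 and O6 are terminal atoms with no substituent, and neither C2 nor C9 carries a hydrogen.

The whole step as drawn: `C=C[C:2]#[N+:8][O-:6].COC[C:9]#[N:5]>>C=C[c:2]1[n:8][o:6][c:9](COC)[n:5]1`.

The step drawn here, read from left to right, is a 1,3-dipolar cycloaddition of a nitrile oxide to a nitrile.

Two bonds form, one at each end of the three-atom unit C2, N8, O6. C2-N5 joins the nitrile oxide carbon to the nitrile nitrogen, and O6-C9 joins the oxygen to the nitrile carbon. Each carbon of a drawn triple bond thus picks up a heteroatom of the other molecule. Nothing leaves: every atom of both molecules is still there on the right, and no bond is drawn as broken. N8 and O6 remain bonded to each other. C2-N8 and N5-C9, the two triple bonds on the left, are ring bonds on the right and are no longer drawn triple. The vinyl double bond and the ether linkage are drawn unchanged on both sides.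

New in `C=C[c:2]1[n:8][o:6][c:9](COC)[n:5]1` is a five-membered ring of C2, N8, O6, C9 and N5, three of its atoms from the nitrile oxide and two from the nitrile, with no formal charge on any atom. C2 now bears the vinyl group and is bonded to N5, and C9 bears the methoxymethyl group and is bonded to O6.

Both barriers count from the separated molecules, at B3LYP-D3(BJ)/def2-SVP, with geometries and harmonic frequencies of that level, as ideal gases at 298.15 K and 1 atm each; in this class two molecules meet at the saddle point. Added here are the changes in zero-point energy and thermal enthalpy and the entropy term, which is minus the temperature times the change in entropy. A correction of +13.1 kcal/mol leads from 7.3 kcal/mol in electronic energy to 20.4 kcal/mol in free energy. Two molecules become one unit at the saddle point, so free motion turns into vibration: the entropy term alone comes to +12.8 kcal/mol. 56 reactions counted for the class: a median correction of +12.7 kcal/mol, four in five between +11.7 kcal/mol and +13.6 kcal/mol; here it lies inside that range. What to try on a further reaction of the class: add 12.7 kcal/mol, allow a margin of 1.0 kcal/mol; at least four cases in five stayed inside that. For this reaction the sum is 20.0 kcal/mol, the computed barrier 20.4 kcal/mol: a gap of 0.4 kcal/mol, inside the margin.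

How often such an estimate holds was counted on some computed cases of the class; for further cases it may hold less often.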